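Which groups sit on or next to the reacting atoms in `C[C:5]([CH3:10])=[C:7](C)[CH-:4][N+:9]#[C:2]C(F)F>>C[C:5](=[CH2:10])/[C:7](C)=[CH:4]\[N:9]=[CH:2]\C(F)F`? C2 carries a difluoromethyl group and is triply bonded to N9, which bears the formal plus charge. C4 has one hydrogen and the formal minus charge, and it links N9 to C7. C7 holds a methyl group and is double-bonded to C5. C5 holds two methyl groups, and one of them is C10, with H10 among its hydrogens.

The step drawn here, read from left to right, is a [1,6] shift of hydrogen from a methyl group, cis to the dipole on the far carbon of the vinyl group, to the nitrile carbon of a C-vinyl nitrile ylide, giving a 2-azatriene.

Which bonds change on the way to `[CH2:10]=[C:5](C)/[C:7](C)=[CH:4]\[N:9]=[CH:2]\C(F)F`? H10-C2 forms and H10-C10 breaks, with H10 passing from C10 to C2. C10-C5 rises to a double bond, C5-C7 drops to a single bond, and C7-C4 rises to a double bond. The nitrogen-carbon link at C2 is drawn triple on the left and double on the right.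

What is new in the product? C2 now bears the former H10 beside its difluoromethyl group, C10 is a methylene end, and the drawing carries no formal charge.

B3LYP-D3(BJ)/def2-SVP, gas phase, for energies, geometries and harmonic frequencies alike; in this class one molecule passes through the saddle point, and both barriers count from the reactant at its lowest located minimum.

At absolute zero the vibrations still hold energy, the zero-point energy; its change up to the saddle point corrects the electronic barrier.

This step has an electronic barrier of 12.8 kcal/mol; with zero-point energy it stands at 10.4 kcal/mol: a correction of -2.4 kcal/mol.

A median correction of -2.2 kcal/mol comes from 166 counted steps of the class; the range -2.5 kcal/mol to -2.0 kcal/mol covers four of five; the step told here lies inside that range.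

Taking 2.2 kcal/mol off the electronic barrier of each of these steps gave the one with zero-point energy to within 0.3 kcal/mol in at least four cases in five: the margin to keep.

The rule's answer for this step is 10.6 kcal/mol, the calculated barrier 10.4 kcal/mol; they part by 0.2 kcal/mol: inside the margin.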